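Hydrogen atoms and methyl groups are the only substituents at the reacting carbons of `[CH:6]#[N+:3][CH2-:2].C/[CH:9]=[CH:1]/C>>C[C@@H:9]1[CH:6]=[N:3][CH2:2][C@H:1]1C`. The step drawn here, read from left to right, is a 1,3-dipolar cycloaddition of a nitrile ylide to an alkene. The ylide `[CH:6]#[N+:3][CH2-:2]` is a chain of three heavy atoms, C6, N3 and C2. C6 is a terminal carbon bearing one hydrogen and joined to nitrogen by a triple bond. N3 lies in the middle of the chain, bears no hydrogen and carries the formal positive charge. C2 is a methylene end with two hydrogens and the formal negative charge. The ylide has no carbon substituent at either end of the chain. The alkene `C/[CH:9]=[CH:1]/C` has four carbons. C9 and C1 are joined by the double bond, each bears one methyl group and one hydrogen, and the two methyl groups are drawn trans across that double bond. The two alkene carbons therefore carry the same pair of substituents. All seven heavy atoms of the two reactants, three from the ylide and four from the alkene, appear in the product, and no atom is lost. Each end of the ylide bonds to a different alkene carbon: C6-C9 forms as one new bond, and C2-C1 forms as the other. C9-C1 drops to a single bond in the same step. The product `C[C@@H:9]1[CH:6]=[N:3][CH2:2][C@H:1]1C` contains a new five-membered ring made up of C9, C6, N3, C2 and C1. It is a neutral cyclic imine: the carbon-nitrogen triple bond of the ylide is now a double bond, and the formal charges are gone. C9 and C1 are now stereocentres, each bearing its methyl group and its hydrogen. In this class two molecules meet at the saddle point; level, geometries and harmonic frequencies: B3LYP-D3(BJ)/def2-SVP; ideal gases, 298.15 K, 1 atm each; barriers count from the separated molecules. From electronic to Gibbs free energy a barrier adds three changes: zero-point energy, thermal enthalpy, and entropy times minus the temperature. This reaction's barrier: 7.9 kcal/mol in electronic energy, 20.5 kcal/mol in free energy; the correction is +12.6 kcal/mol. Two molecules become one unit at the saddle point, so free motion turns into vibration: the entropy term alone comes to +11.8 kcal/mol. In the 104 reactions counted for this class the median correction is +13.2 kcal/mol, four in five from +12.6 kcal/mol to +13.8 kcal/mol; here it lies at the lower end of that range. A margin of 0.6 kcal/mol around the electronic barrier plus 13.2 kcal/mol took in at least four in five of these reactions: keep it for a further reaction. Here: 7.9 kcal/mol plus 13.2 kcal/mol makes 21.1 kcal/mol, against 20.5 kcal/mol computed: 0.6 kcal/mol apart, inside the margin.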